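The bonds stay. Every atom keeps its neighbours on both sides of the step, and the drawing serves for start and end alike. I look at `[c:7]1(c(ccnc1)OC)[NH:2][C:1]([CH2:3][O:5]c1ccc(C(c2c(cccc2)Br)=O)cc1)=[O:4]`, compound P, and at `[O:11]=[C:8](C1=[N:13]NC[C@H]1c1ccccc1)[NH:9][c:12]1occ(-c2ccc(cc2)C)n1`, compound Q. In each the step is a rotation around the carbon-nitrogen bond of an N-aryl amide. At the moving part I find the same set in both: a carbonyl carbon, a nitrogen holding a hydrogen, and an aromatic ring on that nitrogen. The energies and coordinates stem from OrbMol v2, a neural network potential. Now the differences at the axis. The ring on N2 is a pyridine, with a methoxy group beside C7. The ring on N9 is an oxazole, with C12 between its oxygen and its nitrogen. C1 carries the methylene C3, and C3 carries the ether oxygen O5. C8 carries a carbon of a pyrazoline ring, and that carbon is joined by a double bond to N13. I pick a partner to watch for each amide hydrogen: O5 in compound P, N13 in compound Q.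

I start with compound P. Where do the groups on N2 sit at each end? In the first minimum C7 of compound P stands on the side of O4, and in the second minimum H2 does. What do the torsions say? The torsion O4-C1-N2-H2 of compound P goes from about 170° in the first minimum to 65° at the saddle point and to about 15° in the second minimum. The torsion O4-C1-N2-C7 of compound P is about 15° in the first minimum, -65° in the transition structure and about 180° in the second minimum. And at the saddle itself? At the saddle point both groups on N2 of compound P lean toward O4, one on each face of the carbonyl plane. Does the axis stretch as the turn proceeds? C1-N2 of compound P is 1.36 Å in the first minimum, 1.44 Å at the saddle and 1.36 Å in the second minimum. What does the nitrogen do meanwhile? In the first minimum the total of the bond angles around N2 of compound P is 355°, at the transition state about 340°, in the second minimum 359°. I check the other bonds at the carbonyl carbon. In the first minimum C1-O4 of compound P is 1.21 Å, at the transition state 1.20 Å, in the second minimum 1.22 Å. In the first minimum C1-C3 of compound P is 1.53 Å, at the transition state 1.52 Å, in the second minimum 1.53 Å. Then the partner I picked. At the transition state the contact H2···O5 of compound P comes to 3.3 Å; it is 2.2 Å in the first minimum and 3.9 Å in the second minimum. Does anything else move? The group joined through C7-N2 of compound P turns as well. How much energy does all this take? The measure is gas-phase electronic energy, from the first minimum. I write down a climb of 20.2 kcal/mol to the saddle point for compound P. One starting conformer of each molecule was followed. The step of compound P ends 2.6 kcal/mol above its start. From there I read off a return barrier of compound P of 17.6 kcal/mol.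

Now compound Q, with the same questions. Which group stands where? In the first minimum C12 of compound Q stands on the side of O11, and in the second minimum H9 does. How far does the axis stretch? C8-N9 of compound Q is 1.38 Å in the first minimum, 1.45 Å at the saddle and 1.38 Å in the second minimum. What happens at the ring nitrogen I picked? H9···N13 of compound Q moves from 2.3 Å through 3.4 Å in the transition structure to 3.9 Å. Does the oxazole join in? A turn about C12-N9 of compound Q comes with the motion. And the energy? The sum comes to a climb of 14.4 kcal/mol to the saddle point for compound Q. The end of compound Q lies 4.5 kcal/mol above the start.

I set the climbs side by side. The barrier of compound P is 5.8 kcal/mol higher than that of compound Q. I look back at the drawings. Compound P carries a diaryl ketone with a bromine on its outer ring, and compound Q carries a tolyl group on the oxazole and a phenyl group on the pyrazoline. The molecules differ in more than the groups beside the axis. Then I mark where my numbers come from. OrbMol v2 imitates ωB97M-V/def2-TZVPD. I keep the path in mind as well. One saddle point was computed in each molecule, and more may exist.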